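The step joins two molecules: `C`, labelled `[CH4:1]`, and `C=[NH+][C-]1O[C@@H]1O`, labelled `O[C@H]1O[C-:7]1[NH+:2]=[CH2:6]`. In the second molecule C7 is a ring carbon of a three-membered ring that also holds an oxygen atom and a carbon bearing a hydroxyl group. C7 is drawn with a negative formal charge. Its neighbour outside the ring is N2, drawn with a positive formal charge and one hydrogen, and N2 is joined by a double bond to the terminal methylene carbon C6. The three atoms C7, N2 and C6 thus form a chain with a charged carbon at one end and a methylene group at the other. The first molecule offers only carbon-hydrogen bonds, one of which is C1-H1.

The product `[CH3:1][CH2:6][NH:2][CH:7]1OC1O` tells which bonds must change. The bond C1-H1 breaks. The hydrogen goes to the ring carbon, where C7-H1 forms. The methyl carbon goes to the methylene end, where C6-C1 forms and an ethyl group on nitrogen results. The bond C6-N2 drops to a single bond, and both formal charges are gone in the product. The three-membered ring and its hydroxyl group are drawn unchanged. At the saddle point the reacting atoms C1, H1, C7, N2 and C6 form a ring of five atoms.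

The geometries of the saddle point and of the minima on both sides were found at B3LYP-D3(BJ)/def2-SVP; every other level is a single point on them. How high is the barrier at the level of the geometries, and how does the number move when the level is changed? For what comes next, the level is B3LYP-D3(BJ)/def2-SVP in the gas phase and the energies are given in electronic energy, unless something else is named; a barrier is counted from the separated molecules. The calculation gives a 22.7 kcal/mol barrier in electronic energy above the separated molecules at B3LYP-D3(BJ)/def2-SVP in the gas phase. What does the dispersion term contribute to this number? With the term left out, the calculation gives a 26.4 kcal/mol barrier in electronic energy above the separated molecules at B3LYP/def2-SVP//B3LYP-D3(BJ)/def2-SVP in the gas phase. Put as a shift, at B3LYP-D3(BJ)/def2-SVP, in electronic energy, the D3(BJ) dispersion term lowers the barrier, counted from the separated molecules, by 3.7 kcal/mol. Two further levels remain. One of them gives a 25.3 kcal/mol barrier in electronic energy above the separated molecules at M06-2X/def2-TZVP//B3LYP-D3(BJ)/def2-SVP in the gas phase. According to the calculation, going from B3LYP-D3(BJ)/def2-SVP to M06-2X/def2-TZVP//B3LYP-D3(BJ)/def2-SVP, in electronic energy in the gas phase, raises the barrier, counted from the separated molecules, by 2.6 kcal/mol. The other gives a 24.3 kcal/mol barrier in electronic energy above the separated molecules at ωB97M-V/def2-TZVP//B3LYP-D3(BJ)/def2-SVP in the gas phase. According to the calculation, going from B3LYP-D3(BJ)/def2-SVP to ωB97M-V/def2-TZVP//B3LYP-D3(BJ)/def2-SVP, in electronic energy in the gas phase, raises the barrier, counted from the separated molecules, by 1.6 kcal/mol.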